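`COc1ccccc1[C@H:6]1[O:3][C:9](=O)[C:4]1(C)C`

Which bonds have to be made and broken among the labelled atoms C4, C6, O3 and C9 in `COc1ccccc1[C@H:6]1[O:3][C:9](=O)[C:4]1(C)C>>COc1ccccc1[CH:6]=[C:4](C)C.O=[C:9]=[O:3]`?

The step drawn here, read from left to right, is a loss of carbon dioxide from a beta-lactone ([2+2] cycloreversion to an alkene).

What is the reactant? The beta-lactone `COc1ccccc1[C@H]1OC(=O)C1(C)C` contains a four-membered ring of three carbons and one oxygen.

In what sequence are the ring atoms joined? Going round the ring, C6 is bonded to O3, O3 to C9, C9 to C4, and C4 back to C6. All four ring bonds are drawn as single bonds. C9 is the carbonyl carbon and carries a doubly bonded oxygen outside the ring, and O3 is the ester oxygen.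

What sits on the other two ring carbons? C4 bears two methyl groups and has no hydrogen. C6 bears one hydrogen and a benzene ring, and that benzene ring carries a methoxy group on the carbon next to the one bonded to C6. C6 is the one stereocentre of the reactant, and a single configuration is drawn.

Which bonds change? Two bonds break: C4-C9 and C6-O3, which share no atom. C4-C6 rises to a double bond, and O3-C9 rises to a double bond. No bond appears between atoms that are unbonded in the reactant.

What is new in the products? The alkene `COc1ccccc1[CH:6]=[C:4](C)C` has its new double bond between C6, which bears the hydrogen and the methoxy-substituted benzene ring, and C4, which bears the two methyl groups. The second product is carbon dioxide, `O=[C:9]=[O:3]`, in which C9 bears two doubly bonded oxygens, one of them O3.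

Barriers from the reactant at its lowest located minimum, in electronic energy, in the gas phase, on geometries optimised at B3LYP-D3(BJ)/def2-SVP. From B3LYP-D3(BJ)/def2-SVP to ωB97M-V/def2-TZVP this step's barrier goes from 37.2 kcal/mol to 44.0 kcal/mol: by +6.8 kcal/mol. The class's own record, 166 steps computed alike: a median move of +6.4 kcal/mol, eight of ten from +4.3 kcal/mol to +8.0 kcal/mol: this step lies inside that span. In eight of ten or more of these steps the class's median, added to the barrier at B3LYP-D3(BJ)/def2-SVP, gave the barrier at ωB97M-V/def2-TZVP to within 2.1 kcal/mol: on a next step of the class computed alike allow for that much. Tried on this step: 43.6 kcal/mol expected, 44.0 kcal/mol found at ωB97M-V/def2-TZVP: off by 0.4 kcal/mol, inside the allowance.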